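`CC(C)[C:6]#[N+:9][N-:4][C:2](C)=[O:8]`

Which bonds have to be made and broken among C6, N9, N4, C2 and O8 in `CC(C)[C:6]#[N+:9][N-:4][C:2](C)=[O:8]>>CC(C)[c:6]1[o:8][c:2](C)[n:4][n:9]1`?

The step drawn here, read from left to right, is a ring closure of an N-acyl nitrile imine to a 1,3,4-oxadiazole.

What does the reactant hold? It is an open chain with two formal charges on neighbouring atoms. C6 carries an isopropyl group and is triple-bonded to N9, which bears the formal plus charge. N9 is joined to N4, which bears the formal minus charge. N4 is singly bonded to C2, and C2 carries a methyl group and a double bond to O8, so an acetyl group stands on N4.

Where does the new bond go? The reacting chain runs C6, N9, N4, C2, O8, so C6 and O8 are its two ends. C6-O8 forms between them, and the chain closes on itself. This is the one new bond of the step. Nothing is broken outright: no atom leaves, no hydrogen moves, and reactant and product are isomers.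

What becomes of the bonds already there? Three of them change order. C2-O8 drops to a single bond. N4-C2 rises to a double bond. C6-N9 goes from the triple bond of the reactant to a double bond, with the ring drawn in alternating single and double bonds. The bond between the two nitrogens stays single as drawn.

What is new in the product? It is a five-membered ring of C6, O8, C2, N4 and N9, with O8 bonded to both carbons and the two formal charges gone. C6 keeps the isopropyl group and C2 keeps the methyl group.

Electronic energies in the gas phase, barriers from the reactant at its lowest located minimum; both levels on geometries from B3LYP-D3(BJ)/def2-SVP. The barrier of this step: 5.6 kcal/mol at B3LYP-D3(BJ)/def2-SVP; 4.0 kcal/mol at ωB97M-V/def2-TZVP; the move, -1.6 kcal/mol. Its class, 97 steps computed alike, has a median of -1.6 kcal/mol for that change, with eight of ten from -2.3 kcal/mol to -1.4 kcal/mol: this step lies inside that span. For a next step of this class computed alike: add the class's median to the barrier at B3LYP-D3(BJ)/def2-SVP and allow for 0.7 kcal/mol: in eight of ten or more of these steps the sum lay that near the barrier at ωB97M-V/def2-TZVP. For this step too the sum came within the allowance: 4.0 kcal/mol, 0.0 kcal/mol from its barrier at ωB97M-V/def2-TZVP; without the median added the miss is 1.6 kcal/mol; this step is one of the 97 steps counted.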